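Let us start with what we can draw on the board. The alkene, `C[C:9]1=[CH:8]C(=O)OC1=O`, sits in a ring of five atoms, closed by one oxygen with a carbonyl carbon on either side of it. Its double bond runs between C8 and C9. C9 carries the methyl group and one of the carbonyl carbons. C8 carries a hydrogen and the other carbonyl carbon. So the two ends of the double bond differ in one thing: methyl on C9, hydrogen on C8.

The other molecule, `[CH2:7]=[N+:4]=[N-:2]`, is a chain of three atoms. C7 stands at one end with its two hydrogens, N4 in the middle with the formal positive charge, and N2 at the other end with the formal negative charge. Both ends of this chain must find a new neighbour on the double bond. Two bonds form, and there are two ways to pair them, which gives us our fork. On path 1, C7-C9 forms and N2-C8 forms, leading to `C[C@@:9]12[CH2:7][N:4]=[N:2][C@@H:8]1C(=O)OC2=O`. On path 2, C7-C8 forms and N2-C9 forms, leading to `C[C@:9]12[N:2]=[N:4][CH2:7][C@H:8]1C(=O)OC2=O`. On either path C7-N4 drops to a single bond and C8-C9 drops to a single bond. Either way the reacting atoms make up a ring of five atoms at the transition state. Each product keeps the ring of the alkene and adds a second ring of five atoms, with a nitrogen-nitrogen double bond in it.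

What would we say from these drawings alone? The forecaster reasoned that the two carbonyl groups would activate C8 and C9 equally and that the methyl group would decide the matter. It expected that C7 would be the nucleophilic end of the dipole. The forecaster expected that bringing C7 onto C9 would build a quaternary carbon over the methyl group and that this would raise the barrier of path 1. It thought that the methyl group would also push electron density toward C9 and that C8 would be left as the more electrophilic carbon for C7, but this is probably mistaken, since a methyl group usually pushes the electron density of a double bond toward the far carbon, here C8. On that premise, the forecaster judged that both effects would point the same way and that path 2 would have the lower barrier.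

Energies are given in electronic energy at ωB97M-V/def2-TZVP//B3LYP-D3(BJ)/def2-SVP in the gas phase, unless something else is named, and a barrier is counted from the separated molecules. The blind forecast that path 2 would have the lower barrier does not hold: the barrier in electronic energy above the separated molecules at ωB97M-V/def2-TZVP//B3LYP-D3(BJ)/def2-SVP in the gas phase on path 1, 11.2 kcal/mol, and that on path 2, 10.4 kcal/mol, are about the same.

With those heights on the board, we look at the two saddle points one at a time. We write two lengths for each, the carbon-carbon contact and then the nitrogen-carbon contact. On path 1 the optimised structure has C7-C9 at 2.13 Å and N2-C8 at 2.34 Å at the transition state of path 1. Path 2 has C7-C8 at 2.14 Å and N2-C9 at 2.37 Å at the transition state of path 2.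

How far has the change gone at these two saddle points? We need a yardstick for that. By bond order is meant the Wiberg bond order in the IAO basis, at B3LYP-D3(BJ)/def2-SVP. As for the position along the path, the transition state is early in both paths. The two paths are about the same in the mean share of their change in bond order that the two forming bonds have made and the synchronicity, all at the transition state.

We now put the two heights next to each other once again. The barrier in electronic energy above the separated molecules at ωB97M-V/def2-TZVP//B3LYP-D3(BJ)/def2-SVP in the gas phase of path 2 and that of path 1 lie 0.8 kcal/mol apart, which counts as about the same. Path 2 and path 1 lie too close to name a winner.

Now the other side of the arrows, the two products with their fused rings. The reaction energy in electronic energy between the separate, relaxed molecules of the two sides at ωB97M-V/def2-TZVP//B3LYP-D3(BJ)/def2-SVP in the gas phase on path 2, -33.9 kcal/mol, is lower than that on path 1, -31.3 kcal/mol.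

To finish, we take the same two saddle points and look at them once more: the barrier in electronic energy above the separated molecules at B3LYP-D3(BJ)/def2-SVP in the gas phase on path 1, 7.8 kcal/mol, is higher than that on path 2, 6.7 kcal/mol.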